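Let us put the reactant `CN(C)/[CH:9]=[CH:7]/[CH2:1][CH2:4]/[CH:5]=[CH:6]/C` on the board and read what sits where. C9 carries the dimethylamino group and is double-bonded to C7. C7 is joined to the methylene C1, C1 to the methylene C4, and C4 to C5, which is double-bonded to C6. C6 carries a methyl group. So we have two double bonds held apart by the two methylene carbons, with an amino group at one outer end and a methyl group at the other.

Now the product, `CN(C)[C@@H:9]([C@@H:6](C)[CH:5]=[CH2:4])[CH:7]=[CH2:1]`. The bond C6-C9 forms, and C4-C1 breaks. C5-C4 rises to a double bond, and so does C1-C7. C6-C5 drops to a single bond, as does C7-C9. The amino group now stands on a carbon with four single bonds, C9, and next to it is C6 with its methyl group; both are stereocentres in the drawing, and each bears a vinyl group.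

At the saddle point the reacting atoms C1, C7, C9, C6, C5 and C4 form a ring of six atoms, and its shape is a boat. The saddle point and the minima on both sides of it are optimised at B3LYP-D3(BJ)/def2-SVP in the gas phase; every other level we look at is a single point on those structures.

How high is the barrier of this step? And how much does the answer depend on the level that we ask? A word on conventions before any energy goes on the board: energies are given in electronic energy at B3LYP-D3(BJ)/def2-SVP in the gas phase, unless something else is named, and a barrier is counted from the reactant at its lowest located minimum.

At the geometry's own level we find a barrier in electronic energy above the reactant at its lowest located minimum at B3LYP-D3(BJ)/def2-SVP in the gas phase that comes to 42.1 kcal/mol. For the two sides of the step, the calculation gives a reaction energy of 10.5 kcal/mol in electronic energy between the separate, relaxed molecules of the two sides at B3LYP-D3(BJ)/def2-SVP in the gas phase.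

We now go through the single points by name. What comes out when the name is written without its dispersion term, in the same basis set? We get a barrier in electronic energy above the reactant at its lowest located minimum at B3LYP/def2-SVP//B3LYP-D3(BJ)/def2-SVP in the gas phase that comes to 47.3 kcal/mol. As for the shift, in electronic energy in the gas phase, the change from B3LYP-D3(BJ)/def2-SVP to B3LYP/def2-SVP//B3LYP-D3(BJ)/def2-SVP raises the barrier, counted from the reactant at its lowest located minimum, by 5.3 kcal/mol.

Next we keep the name of the geometry's level and exchange only the basis set. That yields a barrier in electronic energy above the reactant at its lowest located minimum at B3LYP-D3(BJ)/def2-TZVP//B3LYP-D3(BJ)/def2-SVP in the gas phase that comes to 41.4 kcal/mol. Here in electronic energy in the gas phase, the change from B3LYP-D3(BJ)/def2-SVP to B3LYP-D3(BJ)/def2-TZVP//B3LYP-D3(BJ)/def2-SVP moves the barrier, counted from the reactant at its lowest located minimum, by 0.7 kcal/mol, which counts as about the same.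

Then another name in front of that second basis set. This single point has a barrier in electronic energy above the reactant at its lowest located minimum at PBE0-D3(BJ)/def2-TZVP//B3LYP-D3(BJ)/def2-SVP in the gas phase that comes to 46.0 kcal/mol. Against our starting number, in electronic energy in the gas phase, the change from B3LYP-D3(BJ)/def2-SVP to PBE0-D3(BJ)/def2-TZVP//B3LYP-D3(BJ)/def2-SVP raises the barrier, counted from the reactant at its lowest located minimum, by 3.9 kcal/mol.

One name remains on the board, and for it in electronic energy in the gas phase, the change from B3LYP-D3(BJ)/def2-SVP to ωB97X-D/6-311+G(d,p)//B3LYP-D3(BJ)/def2-SVP raises the barrier, counted from the reactant at its lowest located minimum, by 8.1 kcal/mol.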